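Question: what does the transition state of the step `COC(=O)[C:2](C(=O)OC)=[N+:1]=[N-:6].c1cc([C:3]#[CH:7])ccn1>>COC(=O)[C:2]1(C(=O)OC)[N:1]=[N:6][C:3](c2ccncc2)=[CH:7]1` look like, and how high is its barrier?

The forecaster thought that the two ester groups on C2 would pull electron density out of the diazo unit. It reasoned that this would weaken the nucleophilic carbon terminus and make the dipole a poor one. The forecaster inferred that the whole fragment would be deactivated toward attack as a nucleophile. It reasoned that the pyridyl alkyne would be a poor donor as well.

The step drawn here, read from left to right, is a 1,3-dipolar cycloaddition of a diazo compound to an alkyne. Partner A is `COC(=O)[C:2](=[N+:1]=[N-:6])C(=O)OC`, which bears N1, C2 and N6, and partner B is `[CH:7]#[C:3]c1ccncc1`, which bears C3 and C7. In the drawing, C2 carries both ester groups, C3 carries the pyridyl ring and C7 carries a hydrogen. Two new bonds form, C2-C7 and N6-C3. They close a five-membered ring of C2, N1, N6, C3 and C7. C2-N1 drops to a single bond. C7-C3 is a triple bond in partner B and a double bond in the product.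

The forecaster argued that neither partner would be strongly polarised toward the other, so the electronic match should be mediocre. It reasoned that an alkyne should be a stiffer and less reactive partner than an alkene. It expected the two molecules to lose translational and rotational freedom on combining, and that loss should push the free energy barrier up further. For the geometry, the forecaster expected C2-C7 to be the shorter of the two forming bonds at the transition state. It reasoned that carbon-carbon overlap would be larger and that the terminal carbon C7 would be open to approach. It pictured N6 reaching for a carbon shielded by the aryl ring. The forecaster concluded that the transition state should be central, with the atoms still clearly separated.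

The calculation locates a saddle point with a single imaginary frequency of 480i cm-1. The optimised structure has C2-C7 measuring 2.09 Å at the transition state. The forecast of 2.25 Å for C2-C7 was 0.16 Å too long. At the nitrogen end of the new ring, the structure has N6-C3 measuring 2.31 Å. The forecast of 2.45 Å for N6-C3 was 0.14 Å too long, which counts as a hit. The finished ring has C2-C7 measuring 1.49 Å at the product end of the path and N6-C3 measuring 1.44 Å.

How far have the bonds come at the saddle point? Bond orders are Wiberg bond orders in the IAO basis and charges are IAO charges, at B3LYP-D3(BJ)/def2-SVP. The forming bonds show a bond order of 0.37 for C2-C7 at the transition state and a bond order of 0.26 for N6-C3. The other ring bonds stand at a bond order of 1.16 for C2-N1, a bond order of 2.44 for C7-C3 and a bond order of 2.35 for N1-N6. C2-C7 stands at 37% of its change in bond order, and N6-C3 stands at 24% of its change in bond order. On average the two forming bonds stand at 31% of their change in bond order. On the place of the saddle point along the path, the blind forecast that the transition state would be central does not hold: the saddle point is early.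

As for the course of the path, along the path the bonds change in one stage. Along the path C2-C7 changes before N6-C3. The step has a synchronicity of 0.80 at the transition state. C2-C7 makes up 63% of the stretching of the two forming bonds in the imaginary mode, and N6-C3 makes up 37% of the stretching of the two forming bonds in the imaginary mode.

That leaves the energies. The level is M06-2X/def2-TZVP//B3LYP-D3(BJ)/def2-SVP in the gas phase, the energies are given in free energy (harmonic, 1 M) and a barrier is counted from the separated molecules, unless something else is named. The ring closure comes with a -23.6 kcal/mol reaction energy between the separate, relaxed molecules of the two sides, in free energy (harmonic, 1 M) at M06-2X/def2-TZVP//B3LYP-D3(BJ)/def2-SVP in the gas phase. Turning to the frontier orbitals, the gap from the HOMO of partner A to the LUMO of partner B at B3LYP-D3(BJ)/def2-SVP, 5.5 eV, is larger than the gap from the HOMO of partner B to the LUMO of partner A at B3LYP-D3(BJ)/def2-SVP, 4.9 eV. For the cost of reaching the saddle point, the electronic distortion energy of partner A at B3LYP-D3(BJ)/def2-SVP in the gas phase, 24.1 kcal/mol, is larger than that of partner B, 10.2 kcal/mol. The 24.1 kcal/mol of electronic energy to distort partner A, the 10.2 kcal/mol of electronic energy to distort partner B and the electronic interaction energy of -17.8 kcal/mol between them add up to the barrier of 16.5 kcal/mol in electronic energy above the separated molecules at B3LYP-D3(BJ)/def2-SVP in the gas phase. For the free energy, the calculation has a barrier that comes to 32.3 kcal/mol above the separated molecules, in free energy (harmonic, 1 M) at M06-2X/def2-TZVP//B3LYP-D3(BJ)/def2-SVP in the gas phase. The blind forecast of 29.0 kcal/mol for the barrier in free energy (harmonic, 1 M) above the separated molecules at M06-2X/def2-TZVP//B3LYP-D3(BJ)/def2-SVP in the gas phase was 3.3 kcal/mol too low.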